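`COC(=O)C[NH2+:1][BH3-:9].C1COC([CH:6]=[O:5])O1`

The question is how the group on C6 bears on the barrier of a double hydrogen transfer from an amine-borane to an aldehyde, and which other quantity changes along with that barrier.

Take the 1,3-dioxolan-2-yl member as drawn: `COC(=O)C[NH2+:1][BH3-:9].C1COC([CH:6]=[O:5])O1>>COC(=O)C[NH:1][BH2:9].C1COC([CH2:6][OH:5])O1`. N1 bears a formal positive charge and carries H1, a second hydrogen, B9 and a methylene group that leads to a methyl ester. B9 bears a formal negative charge and carries H9 and two other hydrogens. C6 is an aldehyde carbon, double-bonded to O5, and it carries the group that varies. In every member H1-O5 and H9-C6 form, H1-N1 and B9-H9 break, and C6-O5 drops to a single bond. The molecule `[BH3-][NH2+]CC(=O)OC` is the same throughout. The products drawn are `BNCC(=O)OC`, again common to all members, and the alcohol `OCC1OCCO1`.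

The members differ in the aldehyde alone. The 1,3-dioxolan-2-yl group of `[O:5]=[CH:6]C1OCCO1` is a saturated five-membered ring. Its carbon joined to C6 bears both ring oxygens. The propyl group of `CCC[CH:6]=[O:5]` is a plain chain, with carbon and hydrogen alone on the atom joined to C6. The acetoxymethyl group of `CC(=O)OC[CH:6]=[O:5]` joins C6 through a methylene carbon that bears the ester oxygen of an acetate. The oxazol-2-yl group of `[O:5]=[CH:6]c1ncco1` is a five-membered ring as well. Its carbon joined to C6 stands between the ring oxygen and the ring nitrogen. As drawn, the members fall into three kinds: two ring groups with two heteroatoms on the atom next to C6, the acetoxymethyl group with one oxygen there, and the propyl group with none.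

The forecaster reasoned that delivery of the hydride to C6 would be the demanding part, and that anything pulling electron density away from C6 should lower the barrier. The forecaster expected that the propyl member would sit highest as a plain alkyl donor. The inductive pull of the ester oxygen should bring the acetoxymethyl member below it. The forecaster judged that the two oxygens of the 1,3-dioxolan-2-yl group would withdraw more strongly and that this member would sit lowest. The oxazol-2-yl ring should make the carbonyl strongly electron-poor, but its conjugation was thought to stabilise the reactant in part. The forecaster thought that the ring nitrogen might also offer some stabilising contact to the incoming proton. The forecaster judged that the oxazol-2-yl member would come below the acetoxymethyl member and above the 1,3-dioxolan-2-yl member.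

The setting, unless another is named: electronic energy, ωB97M-V/def2-TZVP//B3LYP-D3(BJ)/def2-SVP, the gas phase, with a barrier measured from the separated molecules.

How high are the barriers? The blind forecast that the barriers would rise in the order the 1,3-dioxolan-2-yl member, the oxazol-2-yl member, the acetoxymethyl member and the propyl member holds as far as the calculation tells them apart: in rising order of the barrier in electronic energy above the separated molecules at ωB97M-V/def2-TZVP//B3LYP-D3(BJ)/def2-SVP in the gas phase: the 1,3-dioxolan-2-yl member, -0.9 kcal/mol; the acetoxymethyl member, 4.0 kcal/mol, and the oxazol-2-yl member, 4.7 kcal/mol, about the same; the propyl member, 6.0 kcal/mol. The series covers a range of 6.9 kcal/mol between the lowest and the highest value of the barrier in electronic energy above the separated molecules at ωB97M-V/def2-TZVP//B3LYP-D3(BJ)/def2-SVP in the gas phase in the series.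

Now the reaction energy of each member. In rising order of the reaction energy in electronic energy between the separate, relaxed molecules of the two sides at ωB97M-V/def2-TZVP//B3LYP-D3(BJ)/def2-SVP in the gas phase: the 1,3-dioxolan-2-yl member, -27.8 kcal/mol; the acetoxymethyl member, -24.3 kcal/mol, and the oxazol-2-yl member, -24.3 kcal/mol, about the same; the propyl member, -20.0 kcal/mol.

Does the reaction energy go along with the barrier here?

Among the four members, in every pair that differs in both, the lower barrier in electronic energy above the separated molecules at ωB97M-V/def2-TZVP//B3LYP-D3(BJ)/def2-SVP in the gas phase goes with the lower reaction energy between the separate, relaxed molecules of the two sides.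

The next question concerns the bonds at the transition state. The charges are IAO charges and the bond orders are of Wiberg's kind, in the IAO basis, at B3LYP-D3(BJ)/def2-SVP. The transition state is early in all four members.

How far have the four bonds come? On average the four forming and breaking bonds stand at 35% of their change in bond order at the transition state of the 1,3-dioxolan-2-yl member, and on average the four forming and breaking bonds stand at 39% of their change in bond order at the transition state of the propyl member. On average the four forming and breaking bonds stand at 39% of their change in bond order at the transition state of the acetoxymethyl member, while on average the four forming and breaking bonds stand at 40% of their change in bond order at the transition state of the oxazol-2-yl member.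

How evenly do they change? The calculation assigns a synchronicity of 0.82 at the transition state of the 1,3-dioxolan-2-yl member and a synchronicity of 0.88 at the transition state of the propyl member. To the two remaining members it assigns a synchronicity of 0.84 at the transition state of the acetoxymethyl member and a synchronicity of 0.86 at the transition state of the oxazol-2-yl member.

The bonds can also be compared with one another inside each member. At the transition state of the 1,3-dioxolan-2-yl member, B9-H9 is further along than H1-N1. At the transition state of the propyl member, B9-H9 and H9-C6 are about equally far along. At the transition state of the acetoxymethyl member, H1-O5 and H1-N1 are about equally far along. At the transition state of the oxazol-2-yl member, B9-H9 is further along than H1-N1.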